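Student: How high is the barrier when the methyl group of `C=CN(C)CN(N)N` moves from one nitrogen to the other, and what does the transition state look like?

Tutor: Let us begin with what a forecaster thought on seeing only the drawn structures. The forecaster pictured a shift of the methyl carbon across a small ring, somewhat like a substitution at a saturated carbon carried out inside one molecule. It reasoned that orbital overlap in such a ring would be poor, so the barrier should lie above those of ordinary additions. The forecaster thought the vinyl group on the amine nitrogen would help somewhat, since the new double bond would conjugate with the alkene. It reasoned also that the two amino groups would make the receiving nitrogen a competent nucleophile and a reasonable leaving group. The methyl was expected to sit about midway between the two nitrogens, with the new bond to it stretched beyond a normal single bond. The bond from the methylene carbon to the departing nitrogen was expected to trail the methyl transfer a little, stretched but still present. The forecaster assumed a reaction energy near zero or mildly positive, and it concluded that the transition state would be central.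

Now read the structures yourself before any number comes in. The labelled reaction is `C=C[N:4]([CH3:3])[CH2:7][N:8](N)N>>C=C[N:4]=[CH2:7].N[N:8](N)[CH3:3]`. The methyl carbon C3 is bonded to N4, which also bears the vinyl group and the methylene carbon C7. On the other side of C7 stands N8, the nitrogen with two amino groups. In the products `C=C[N:4]=[CH2:7]` and `[CH3:3][N:8](N)N`, the methyl carbon has changed its nitrogen. So C3-N8 forms, C3-N4 breaks and N8-C7 breaks. C7-N4 rises to a double bond. At the transition state the reacting atoms C3, N4, C7 and N8 make a ring of four atoms.

The natural place to start is the geometry around the migrating methyl. The optimised saddle point has a C3-N8 distance of 2.07 Å at the transition state. On that distance, the forecast of 2.15 Å for C3-N8 came out 0.08 Å too long, which counts as a hit. The bond being given up starts from a C3-N4 distance of 1.45 Å at the reactant end of the path, and at the saddle point C3-N4 at the transition state, 2.21 Å, is longer than C3-N8, 2.07 Å.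

Next comes the bond between the methylene carbon and the departing nitrogen. It begins with an N8-C7 distance of 1.46 Å at the reactant end of the path, and the calculation finds an N8-C7 distance of 1.49 Å at the transition state. The forecast of 1.95 Å for N8-C7 came out 0.46 Å too long.

Lengths say where the atoms are; how much bonding remains is a separate question, and it needs a convention: bond orders are Wiberg bond orders in the IAO basis and charges are IAO charges, at B3LYP-D3(BJ)/def2-SVP. Around the methyl carbon we find C3-N8 with a bond order of 0.43 at the transition state and C3-N4 with a bond order of 0.41. The other two ring bonds appear as N8-C7 with a bond order of 0.90 and C7-N4 with a bond order of 1.09. Expressed as progress, C3-N8 has made 42% of its change in bond order, and C3-N4 has made 60% of its change in bond order. For the third bond, N8-C7 has made 8% of its change in bond order. As for the sequence, along the path C3-N4 changes before N8-C7, and along the path N8-C7 lags behind C3-N8. The path has a single stage. On average the three forming and breaking bonds stand at 37% of their change in bond order at the transition state. Regarding the position of the saddle point on the path, the blind forecast that the transition state would be central does not hold: this is an early transition state.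

That leaves your question about the height. A word on conventions is due here: what follows is electronic energy at ωB97M-V/def2-TZVP on geometries from B3LYP-D3(BJ)/def2-SVP in the gas phase wherever nothing else is named, with each barrier counted from the minimum at the reactant end of the path. The two ends of the path are separated by a 19.2 kcal/mol reaction energy in electronic energy between the minima at the two ends of the path at ωB97M-V/def2-TZVP//B3LYP-D3(BJ)/def2-SVP in the gas phase. At this level and between these minima, the reaction is more uphill than the forecaster assumed. For the climb to the four-membered ring, the computed result is an 85.6 kcal/mol barrier in electronic energy above the minimum at the reactant end of the path at ωB97M-V/def2-TZVP//B3LYP-D3(BJ)/def2-SVP in the gas phase. Against that number, the blind forecast of 42.0 kcal/mol for the barrier in electronic energy above the minimum at the reactant end of the path at ωB97M-V/def2-TZVP//B3LYP-D3(BJ)/def2-SVP in the gas phase came out 43.6 kcal/mol too low.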